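Look at the board with me and read the reaction as drawn, group by group: `C[Si:1](C)(C)[O:4]/[CH:8]=[CH:6]\[C:3](CC#N)=[O:2]>>C[Si:1](C)(C)[O:2]/[C:3](CC#N)=[CH:6]\[CH:8]=[O:4]`. What sits on O4? Si1 does, and Si1 carries three methyl groups, so this is a trimethylsilyl group on oxygen. O4 in turn stands on C8, a carbon with one hydrogen, and C8 is joined by a double bond to C6, which also has one hydrogen. Next along the chain comes C3. What does C3 carry? It is a ketone carbon, with a double bond to O2, and it also bears a cyanomethyl group, a methylene with a cyano group on it. Now count along the chain: O4, C8, C6, C3, O2. Three carbons stand between the two oxygens, and the double bond is drawn with O4 and C3 on the same side of it.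

Now read the right-hand side. Where is silicon there? On O2. So Si1 has passed from one oxygen to the other, and the carbon skeleton stays as it was: C3 still carries the cyanomethyl group, and C8 still has its hydrogen. What has happened to the double bonds? O2 now stands on C3 by a single bond, C3 has a double bond to C6, and C8 has a double bond to O4, so the ketone on the left has become an aldehyde on the right, with C8 as its carbon. The double bond between C3 and C6 is drawn with O2 and C8 on the same side. Each side therefore shows one silicon-bearing oxygen on a carbon-carbon double bond, with a carbonyl group joined to its other end. How many bonds to silicon change? Two: one forms and one breaks.

No structure was relaxed in a solvent: each number there rests on single points at the gas-phase geometries and is set against the gas phase; energies are electronic, at B3LYP-D3(BJ)/def2-SVP, the barrier counted from the minimum at the reactant end of the path; 0.5 kcal/mol or less counts as about the same. For this silyl transfer the calculation gives a barrier of 12.4 kcal/mol in the gas phase. Acetonitrile lowers the barrier by 0.2 kcal/mol in the conductor-like model and lowers it by 0.6 kcal/mol in SMD: the first counts as about the same as in the gas phase. Toluene lowers the barrier by 0.1 kcal/mol in the conductor-like model and lowers it by 0.3 kcal/mol in SMD: both count as about the same as in the gas phase. In the conductor-like model the barrier comes out about the same in acetonitrile and in toluene: 0.1 kcal/mol apart. The charges are IAO charges. The labelled atoms are Si1, the oxygens O2 and O4, and the chain carbons C3, C6 and C8; at them O2-Si1 forms, O4-Si1 breaks, C3-C6 rises to a double bond, C8-O4 rises to a double bond, O2-C3 drops to a single bond and C6-C8 drops to a single bond. The labelled atoms bear about as much charge, whatever its sign, at the transition state as at the reactant end of the path. Of every 100 steps computed alike whose labelled atoms bear about as much charge, signs aside, at the transition state, acetonitrile in the conductor-like model lowers the barrier in 51, leaves it about the same in 33 and raises it in 16: this step is one of the 33 with about the same barrier; in SMD acetonitrile lowers this step's barrier.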